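Problem as set: methanediol `OCO` and the vinylallene `C=C=CC=C` combine in a single step to one molecule, `O[CH2:7]O.C=[C:8]=[CH:6][CH:1]=[CH2:2]>>C=[C:8](/[CH:6]=[CH:1]\[CH3:2])[CH:7](O)O`. How high is the barrier, and what are the lengths of C2-H7, C7-C8 and C7-H7 at the transition state? The convention for the answer: what follows is electronic energy at B3LYP-D3/TZVP in the gas phase wherever nothing else is named, with each barrier counted from the separate reactants, each as the data set optimised it on its own. The energies are the RGD1 data set's own, at B3LYP-D3/TZVP; the set assigned the saddle point to this reaction with a trained classifier and reports no path followed from it at a DFT level; bond orders and charges are ours, at B3LYP-D3(BJ)/def2-SVP on the data set's geometries.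

Solution. I read the bonds off the structures. In the reactants H7 sits on C7, the carbon that carries both hydroxyl groups. In the product H7 is part of the methyl group at C2, and C7 is attached to C8, the former middle carbon of the allene. That gives three bonds to track: C7-H7 breaks, C2-H7 forms, C7-C8 forms. The pi bonds in between have to be redrawn as well. C8-C6 drops to a single bond, C6-C1 rises to a double bond, and C2-C1 drops to a single bond. The outer methylene of the allene keeps its double bond to C8, so the product is a diene. Counting round H7, C7, C8, C6, C1, C2 gives a ring of six atoms at the transition state.

Now the height, from the structures alone. The forecaster pictured an ene-type group transfer with the usual roles swapped. It reasoned that the two hydroxyl groups on C7 make its hydrogen hydridic, and that C8 should be ready to accept electrons. It thought that losing the cumulated double bond and gaining conjugation should make the product the more stable side, though it was mistaken about gaining conjugation, since the vinylallene already contains a conjugated diene. The forecaster reasoned that the hydrogen-giving carbon lacked an allylic double bond of its own, so the six-membered array should be poorly preorganised and costly to reach. The calculation gives a barrier of 53.4 kcal/mol in electronic energy at B3LYP-D3/TZVP in the gas phase (above the separate reactants, each as the data set optimised it on its own). On the height: the blind forecast of 30.0 kcal/mol for the barrier in electronic energy at B3LYP-D3/TZVP in the gas phase (above the separate reactants, each as the data set optimised it on its own) came out 23.4 kcal/mol too low. For the balance between the two sides the calculation gives a reaction energy of -31.5 kcal/mol in electronic energy at B3LYP-D3/TZVP in the gas phase (between the molecules of the two sides, each as the data set optimised it on its own). For the way back it gives an 84.9 kcal/mol reverse barrier in electronic energy at B3LYP-D3/TZVP in the gas phase (above the product as the data set optimised it on its own).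

Next, where is H7 between its two carbons? The forecaster reasoned that the energy release should pull the transition state toward the reactant side. It therefore expected H7 to sit closer to C7 than to C2. The calculated saddle point has C2-H7 at 1.29 Å and C7-C8 at 2.39 Å and C7-H7 at 1.47 Å at the transition state. The guess that H7 would sit closer to C7 than to C2 did not hold. On the forming bond to hydrogen: the forecast of 1.48 Å for C2-H7 came out 0.19 Å too long. On the breaking one: the forecast of 1.32 Å for C7-H7 came out 0.15 Å too short, which counts as a hit.

Last question: how far has each of the three bonds come? A note on terms: by bond order is meant the Wiberg bond order in the IAO basis, by charge the IAO charge, at B3LYP-D3(BJ)/def2-SVP on the data set's geometries. For the hydrogen transfer, C7-H7 stands at 61% of its change in bond order at the transition state, and C2-H7 stands at 59% of its change in bond order. For the carbon-carbon bond, C7-C8 stands at 32% of its change in bond order. Comparing the two forming bonds: at the transition state, C2-H7 is further along than C7-C8. As an overall measure the calculation gives a synchronicity of 0.82 at the transition state, and the saddle point is central. The pi framework in the ring shows a bond order of 1.47 for C8-C6 at the transition state, a bond order of 1.44 for C6-C1 and a bond order of 1.31 for C2-C1.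

Answer: a barrier of 53.4 kcal/mol in electronic energy at B3LYP-D3/TZVP in the gas phase (above the separate reactants, each as the data set optimised it on its own); C2-H7 at 1.29 Å and C7-C8 at 2.39 Å and C7-H7 at 1.47 Å at the transition state.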